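In the reaction as drawn, `C[C:1]1=[C:9](Br)[CH2:4][C:3](=O)[O:2][CH2:6]1>>C[C:1]([C:9](Br)=[CH2:4])=[CH2:6].O=[C:3]=[O:2]`, a methyl group stands on C1 and a bromine atom on C9, the two carbons of the ring's one carbon-carbon double bond. C9 is bonded to the methylene carbon C4, which carries the carbonyl carbon C3 of the ester group; C1 is bonded to the methylene carbon C6, which carries the ring oxygen O2. The ring has six atoms: C1, C9, C4, C3, O2 and C6. As drawn, from left to right, this step is a retro-hetero-Diels-Alder loss of carbon dioxide from a 3,6-dihydro-2-pyranone to a diene. Two bonds of the ring break: C4-C3, between a methylene carbon and the carbonyl carbon, and C6-O2, between the other methylene carbon and the ring oxygen. The methyl group and the bromine atom stand on neither of these bonds; each is attached one atom away from a breaking bond, the bromine on C9 next to C4, the methyl group on C1 next to C6. C4 and C6 each bear two hydrogens and no substituent. C4-C9 rises to a double bond, which makes C4 a methylene end on the bromine-bearing carbon. C1-C6 rises to a double bond, which makes C6 a methylene end on the methyl-bearing carbon. C9-C1 drops to a single bond and links the two new double bonds in the diene `C=C(C)C(=C)Br`. O2-C3 rises to a double bond, and C3 departs with its two oxygens as carbon dioxide, `O=C=O`. No atom carries a formal charge in any of the three species. On geometries from B3LYP-D3(BJ)/def2-SVP throughout: electronic energies in the gas phase, with barriers from the reactant at its lowest located minimum. At B3LYP/def2-SVP this step's barrier is 42.4 kcal/mol, at B3LYP-D3(BJ)/def2-SVP 41.3 kcal/mol: a move by -1.1 kcal/mol. Its class, 476 steps computed alike, has a median of -1.0 kcal/mol for that change, with eight of ten from -1.7 kcal/mol to -0.1 kcal/mol: this step lies inside that span. The barrier at B3LYP/def2-SVP with the class's median added came within 0.9 kcal/mol of the barrier at B3LYP-D3(BJ)/def2-SVP in eight of ten or more of these steps: allow for as much on a next step of the class. On this step itself 42.4 kcal/mol with the median added gives 41.4 kcal/mol, 0.1 kcal/mol from the 41.3 kcal/mol at B3LYP-D3(BJ)/def2-SVP: within that allowance.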